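In `[N-:7]=[N+:3]=[O:5].COc1ccccc1C[C:4]#[CH:1]>>COc1ccccc1C[c:4]1[n:7][n:3][o:5][cH:1]1`, the bonds to be made are O5-C1 and N7-C4, and no pair of atoms joined on the left is parted on the right. As drawn, from left to right, this step is a 1,3-dipolar cycloaddition of nitrous oxide to an alkyne. Nitrous oxide, `[N-:7]=[N+:3]=[O:5]`, is a chain of three atoms, N7, N3 and O5, with the formal negative charge on N7 and the formal positive charge on N3. Its two end atoms, N7 and O5, are the ones that take up the new bonds. The alkyne, `COc1ccccc1C[C:4]#[CH:1]`, has its triple bond between C1 and C4. C1, the partner of O5, carries a hydrogen; C4, the partner of N7, carries a methylene group. That methylene group links the alkyne to a benzene ring, and a methoxy group stands on the ring carbon next to the one bearing the methylene. The product, `COc1ccccc1C[c:4]1[n:7][n:3][o:5][cH:1]1`, is one molecule with a five-membered oxadiazole ring, whose members in sequence are C4, N7, N3, O5 and C1. Three of its atoms are those of nitrous oxide and two those of the alkyne. The product bears no formal charge. The triple bond C1-C4 and the double bonds O5-N3 and N3-N7 of the left side are now bonds of this ring. A single level serves throughout, B3LYP-D3(BJ)/def2-SVP in the gas phase, for geometries and harmonic frequencies too; the class is one in which two molecules become one; the two reaction energies told here are taken between the separate, relaxed molecules of the two sides, as the product side's energy less the reactant side's; each species counts as an ideal gas at 1 atm, 298.15 K. In electronic energy the reaction energy is -46.7 kcal/mol, in free energy -32.0 kcal/mol: this step's correction comes to +14.7 kcal/mol. Two molecules end as one, so free motion has turned into vibration: the entropy term alone comes to +12.2 kcal/mol; beside the entropy term stands +2.5 kcal/mol of zero-point energy and thermal enthalpy. Taking every class together, over 22,021 computed steps in which two molecules become one, none larger than 28 non-hydrogen atoms, around a median of +18.1 kcal/mol, four in five of the corrections lie from +16.1 kcal/mol to +19.7 kcal/mol; for a similar step of a class not counted here: add 18.1 kcal/mol to its electronic reaction energy; margin 2.0 kcal/mol. The margin is too narrow for some kinds of joining, though, whose correction is only about 15 kcal/mol. For the 56 steps counted in this class alone the correction has a median of +15.6 kcal/mol and spans +14.5 kcal/mol to +16.6 kcal/mol in four cases of five; the step told here stands inside that range. The class's rule gives a further step's reaction energy in free energy as its electronic reaction energy plus 15.6 kcal/mol, give or take 1.1 kcal/mol (how far that range reaches from its median); the margins told here describe the correction's spread, not the reaction energy's accuracy. On this step, by the count of molecules alone, -46.7 kcal/mol plus 18.1 kcal/mol gives -28.6 kcal/mol, 3.4 kcal/mol from the computed -32.0 kcal/mol: outside the count's margin of 2.0 kcal/mol. The class's rule, worked likewise: -46.7 kcal/mol plus 15.6 kcal/mol gives -31.1 kcal/mol, 0.9 kcal/mol from the computed -32.0 kcal/mol, inside the class's margin of 1.1 kcal/mol; of the two the class's rule lands nearer.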